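How high is the barrier for `[CH2:6]=[O+:2][O-:5].c1cc([CH:4]=[CH2:7])co1>>c1cc([C@@H:4]2[O:5][O:2][CH2:6][CH2:7]2)co1`, and what does its transition state look like?

The forecaster thought that the left-hand molecule would react by its two ends, with O5 as the nucleophilic end and C6 as the electrophilic end. Let us fix what the drawing itself says before we follow that thought further. As drawn, from left to right, this step is a 1,3-dipolar cycloaddition of a carbonyl oxide to an alkene. Partner A is `[CH2:6]=[O+:2][O-:5]`, which bears O2, O5 and C6, and partner B is `[CH2:7]=[CH:4]c1ccoc1`, which bears C4 and C7. In partner A, C6 carries a double bond to O2, and O2 is bonded to O5; O2 bears the positive formal charge and O5 the negative one. Partner B has a five-membered ring with one oxygen atom in it, and a vinyl group on that ring. C4 is the vinyl carbon joined to the ring, and C7 is the terminal methylene end. Two bonds form: C6-C7 and O5-C4. C6-O2 drops to a single bond, and C7-C4 drops to a single bond. The drawn product holds a second five-membered ring, with two neighbouring oxygen atoms in it.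

Now back to the reasoning from the structures. The forecaster judged the ring on partner B to be an electron-rich donor conjugated with the alkene. It reasoned that this ring could stabilize positive character developing at C4. The forecaster expected a highly asynchronous transition state from this alkene and the strongly electrophilic carbon of partner A. C6-C7 should be substantially formed there, while O5-C4 should still be long and largely unmade. The forecaster judged partner A to be a very reactive dipole. It reasoned that the free-energy barrier would come mainly from the entropic cost of bringing two molecules together. The forecaster expected an early transition state, since the bonds should stand far from their final lengths and the reaction should be strongly exergonic.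

Now to the calculation, one question at a time. How high is the climb? For the energies, one convention applies: unless something else is named, an energy here is a free energy (harmonic, 1 atm) at ωB97M-V/def2-TZVP on geometries from B3LYP-D3(BJ)/def2-SVP in the gas phase, and a barrier is counted from the separated molecules. For this pair the calculation arrives at a barrier in free energy (harmonic, 1 atm) above the separated molecules at ωB97M-V/def2-TZVP//B3LYP-D3(BJ)/def2-SVP in the gas phase that comes to 8.5 kcal/mol. The blind forecast of 12.0 kcal/mol for the barrier in free energy (harmonic, 1 atm) above the separated molecules at ωB97M-V/def2-TZVP//B3LYP-D3(BJ)/def2-SVP in the gas phase lies 3.5 kcal/mol over the calculated value. The step as a whole comes with a -51.7 kcal/mol reaction energy in free energy (harmonic, 1 atm) between the separate, relaxed molecules of the two sides at ωB97M-V/def2-TZVP//B3LYP-D3(BJ)/def2-SVP in the gas phase.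

What does it cost to bring the partners into shape? The electronic distortion energy of partner B at B3LYP-D3(BJ)/def2-SVP in the gas phase, 1.0 kcal/mol, is smaller than that of partner A, 2.4 kcal/mol. Set into contact, the two partners show an electronic interaction energy of -10.3 kcal/mol between the two distorted partners at the transition state at B3LYP-D3(BJ)/def2-SVP in the gas phase.

Which pair of frontier orbitals lies closer? Partner A has the HOMO of partner A at -6.7 eV at B3LYP-D3(BJ)/def2-SVP and the LUMO of partner A at -2.6 eV at B3LYP-D3(BJ)/def2-SVP. Partner B has the HOMO of partner B at -6.1 eV at B3LYP-D3(BJ)/def2-SVP and the LUMO of partner B at -0.6 eV at B3LYP-D3(BJ)/def2-SVP. The gap from the HOMO of partner A to the LUMO of partner B at B3LYP-D3(BJ)/def2-SVP, 6.1 eV, is larger than the gap from the HOMO of partner B to the LUMO of partner A at B3LYP-D3(BJ)/def2-SVP, 3.6 eV.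

What about the bond lengths? The optimised structure has C6-C7 at 2.47 Å at the transition state. The forecast of 2.15 Å for C6-C7 is 0.32 Å shorter than the calculated value. At the oxygen end of partner A, the saddle point has O5-C4 at 2.59 Å. The forecast of 2.55 Å for O5-C4 is 0.04 Å shorter than the calculated value and counts as a hit. For scale, the closed ring has C6-C7 at 1.54 Å at the product end of the path and O5-C4 at 1.43 Å.

The motion across the saddle point appears in a single imaginary frequency of 141i cm-1. In that mode, C6-C7 makes up 78% of the stretching of the two forming bonds in the imaginary mode, and O5-C4 makes up 22% of the stretching of the two forming bonds in the imaginary mode.

How much charge has moved between the partners? One last convention comes in here: bond orders are Wiberg bond orders in the IAO basis and charges are IAO charges, at B3LYP-D3(BJ)/def2-SVP. Partner B has given up 0.08 e of charge at the transition state, and partner A has taken up 0.08 e of charge at the transition state.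

Then the bonds themselves. Among the forming bonds the saddle point has C6-C7 with a bond order of 0.19 at the transition state and O5-C4 with a bond order of 0.12. Among the bonds drawn double in the reactants it has C6-O2 with a bond order of 1.45 and C7-C4 with a bond order of 1.70. C6-C7 has made 19% of its change in bond order, and O5-C4 has made 12% of its change in bond order. C6-C7 is thus less fully formed, and less far ahead of O5-C4, than the forecaster expected. The two forming bonds have made 15% of their change in bond order on average. The pair stands at a synchronicity of 0.77 at the transition state. As for where this point sits on the path, the blind forecast that the transition state would be early holds: this is an early transition state.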